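In the reaction `CC(C)[N-:6]/[N+:7](C)=[N:4]/C.Cl[C:1]#[CH:3]>>CC(C)[N:6]1[N:7](C)[N:4](C)[CH:3]=[C:1]1Cl`, the chain of three nitrogen atoms carries an isopropyl group on N6, a methyl group on the central N7 and a second methyl group on N4. N6 holds the formal negative charge, N7 holds the formal positive charge, and N4 is joined to N7 by a double bond. The other molecule carries a chlorine atom on C1 and a hydrogen atom on C3, and a triple bond joins these two carbons. The step drawn here, read from left to right, is a 1,3-dipolar cycloaddition of an azimine to an alkyne. The drawing pairs the ends of the chain with the ends of the triple bond: N4, with its methyl group, goes to C3, and N6, with its isopropyl group, goes to C1. Two bonds form, N4-C3 and N6-C1, and the product holds a ring of five atoms: N6, N7, N4, C3 and C1. In that ring N4-N7 is a single bond and C3-C1 is a double bond, with the chlorine atom still on C1 and the hydrogen atom still on C3. All three nitrogen atoms are drawn there with no formal charge. The height and the place of the summit between these two structures are the open matters, and they need a calculation.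

The bond orders are of Wiberg's kind, in the IAO basis. Energies are given in electronic energy at B3LYP-D3(BJ)/def2-SVP in the gas phase, unless something else is named, and a barrier is counted from the complex of the two partners. The two pairs of atoms to look at are N4 with C3 and N6 with C1. At 1% of the stretch of the path in which the bonds change the electronic energy at B3LYP-D3(BJ)/def2-SVP in the gas phase is 8.9 kcal/mol above the complex of the two partners, with N4-C3 at 2.50 Å (bond order 0.07), N6-C1 at 2.72 Å (0.05).

Where on this stretch does the transition state lie? The transition state comes at 38% of the stretch of the path in which the bonds change. And how high does it stand above the complex of the two partners? The calculation gives a barrier in electronic energy above the complex of the two partners at B3LYP-D3(BJ)/def2-SVP in the gas phase that comes to 18.2 kcal/mol. Beside it stands a barrier in electronic energy above the complex of the two partners at ωB97M-V/def2-TZVP//B3LYP-D3(BJ)/def2-SVP in the gas phase that comes to 21.0 kcal/mol. How far have the bond changes come at that point? Judged by how far the bond changes have come at the transition state, 30% on average (under 40% early, over 60% late), the transition state is early; the per cent of the stretch says where it lies on the way, which is another measure. Along the path the bonds change in one stage.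

The same two pairs, N4 with C3 and N6 with C1, are the ones to read at the next point. At 50% of the stretch of the path in which the bonds change the electronic energy at B3LYP-D3(BJ)/def2-SVP in the gas phase is 16.2 kcal/mol above the complex of the two partners, with N4-C3 at 1.96 Å (bond order 0.53), N6-C1 at 2.17 Å (0.42). At 50% of that stretch the path is not yet at its end: the energy there lies 63.4 kcal/mol above the minimum at the product end of the path. The step as a whole has a reaction energy of -47.2 kcal/mol in electronic energy between the minima at the two ends of the path at B3LYP-D3(BJ)/def2-SVP in the gas phase.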